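Reacting atoms, as drawn in `CC[N+:2](=[CH2:7])[C-:4](C)[CH:5]=[C:6](C)[CH3:3]>>CC[N:2]([CH3:7])/[C:4](C)=[CH:5]\[C:6](C)=[CH2:3]`: C3 is a methyl carbon on C6, and C6 also carries another methyl group and its double bond to C5. C7 is the methylene end of the N2-C7 double bond, and N2 bears the positive charge and an ethyl group.

As drawn, from left to right, this step is a [1,6] shift of hydrogen from a methyl group, cis to the dipole on the far carbon of the vinyl group, to the methylene end of a vinyl azomethine ylide, giving an N-methyl-1-aminodiene.

N2 also holds C4, the carbon with the negative charge, which bears a methyl group and is joined to C5, a carbon with one hydrogen. H3 is one of the three hydrogens on C3. The H3-C3 bond breaks and the H3-C7 bond forms, which carries this hydrogen between the two ends of the chain C3, C6, C5, C4, N2, C7. Along that chain, C3-C6 rises to a double bond, C6-C5 drops to a single bond, C5-C4 rises to a double bond and N2-C7 drops to a single bond. New in the product: a methyl group on N2, made of C7 and H3, and a methylene end at C3, with both formal charges gone.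

Both barriers are electronic energies in the gas phase, counted from the reactant at its lowest located minimum, on geometries from B3LYP-D3(BJ)/def2-SVP. This step's barrier is 6.7 kcal/mol at B3LYP-D3(BJ)/def2-SVP and 8.9 kcal/mol at B3LYP-D3(BJ)/def2-TZVP: it moves by +2.2 kcal/mol. For that change the class's median is +2.2 kcal/mol over 127 steps computed alike; eight of ten lie between +1.8 kcal/mol and +2.5 kcal/mol; this step lies inside that span. On a next step computed alike the B3LYP-D3(BJ)/def2-SVP barrier and the class's median together estimate the barrier that B3LYP-D3(BJ)/def2-TZVP would give, allowance 0.4 kcal/mol: no fewer than eight of ten counted steps lay within the allowance. With nothing added this step's barriers at B3LYP-D3(BJ)/def2-SVP and at B3LYP-D3(BJ)/def2-TZVP lie 2.2 kcal/mol apart; adding the median gives 8.9 kcal/mol and leaves 0.0 kcal/mol: within the allowance. This step belongs to the 127 steps counted.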